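Begin at the reactant end of the path, before any bond has started to change. Written out with labels, the step is `O=C1C=CC(=O)[CH:3]=[C:1]1F.C[C:2](=[O:5])[O:8][OH:6]>>O=C1C=CC(=O)[C@H:3]2[C@:1]1(F)[O:6]2.C[C:2]([OH:5])=[O:8]`. The step drawn here, read from left to right, is an epoxidation of an alkene by a peracid (the Prilezhaev reaction).

Note to self: read each partner atom by atom. The alkene partner is a para-benzoquinone carrying one fluorine: a six-membered carbon ring with two ketone carbonyl groups opposite each other and two ring double bonds between them. The double bond that reacts joins C1 and C3. C1 bears the fluorine and C3 bears a hydrogen. Each of the two is also bonded to a ring carbonyl carbon, a different one for each, so both ends of this double bond sit right next to a carbonyl group. The other ring double bond joins two unlabelled carbons that carry only hydrogens, and it stays as drawn on both sides of the arrow.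

The other partner is peracetic acid. C2 bears a methyl group, has a double bond to O5 and a single bond to O8. O8 is bonded to O6, and O6 bears H6. So the chain runs from C2 through O8 and O6 to H6, with O5 as the carbonyl oxygen on C2.

Now the bookkeeping. O6 is the oxygen that goes over to the alkene: C1-O6 forms, C3-O6 forms, and O6-O8 breaks. O6 also gives up its hydrogen: O6-H6 breaks and H6-O5 forms, so H6 ends up on the old carbonyl oxygen. That makes three bonds formed and two broken. C1-C3 drops to a single bond, C2-O5 drops to a single bond, and O8-C2 rises to a double bond.

Check the products. The quinone ring keeps both carbonyl groups and its fluorine, and gains a three-membered ring of two carbons and one oxygen. C1 now carries the fluorine, O6, C3 and a carbonyl carbon. C3 carries its hydrogen, O6, C1 and the other carbonyl carbon. The second product is acetic acid: C2 keeps its methyl group, O8 is now the carbonyl oxygen and O5 the hydroxyl oxygen bearing H6. All eight bond changes belong to this one step.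

How far a bond has come means the share that it has made of its change in Wiberg bond order between the path's two ends; energies are electronic, at B3LYP-D3(BJ)/def2-SVP, in the gas phase, counted from the complex of the two partners. The step has a barrier of 28.0 kcal/mol and a reaction energy of -44.0 kcal/mol. The saddle point has C1-O6 at 1.86 Å (bond order 0.40), C3-O6 at 2.11 Å (bond order 0.31), H6-O5 at 1.45 Å (bond order 0.25), O6-H6 at 1.06 Å (bond order 0.61) and O6-O8 at 1.86 Å (bond order 0.49). The 120 steps of its class, computed alike, have a median of 28% for how far the several forming and breaking bonds have come at the saddle point, and eight of ten lie between 23% and 32%; here it is 35% on the mean: this step lies over the upper end of that span. Cut in two at their median reaction energy, -52.6 kcal/mol, these steps part so: the more downhill half has its saddle points at a median of 27%, the other half at 29%: in this class the bonds have come less far at the saddle points of the more downhill steps; this step is of the less downhill half. Three classes computed alike, in the order of their median reaction energies, each with that median and with the median of how far the bonds have come at its saddle points: this step's class, 120 steps: -52.6 kcal/mol, 28%; a [2+2] cycloaddition of a ketene with an alkene to a cyclobutanone, 53 steps: -28.4 kcal/mol, 41%; a cheletropic loss of carbon monoxide from a cyclic ketone to a diene, 333 steps: +28.4 kcal/mol, 58%. Eight of ten or more of the steps of this step's class keep within 5 points of its median; allow for as much on a next step of the class; less far the more downhill that next step is.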